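The groups on the reacting atoms can be read from the drawing itself: `C/[CH:9]=[CH:1]/[CH:4]=[CH:2]/C.COC(=O)[C:7]#[C:8]C(F)(F)F>>COC(=O)[C:7]1=[C:8](C(F)(F)F)[C@H:2](C)[CH:4]=[CH:1][C@@H:9]1C`. The four-carbon chain of the diene runs C9, C1, C4, C2, and its two end carbons, C9 and C2, each bear a methyl group. On the alkyne, C7 bears the ester group and C8 bears the trifluoromethyl group. C9-C7 and C2-C8 are the new bonds. C1-C4 rises to a double bond, C9-C1 and C4-C2 drop to single bonds, and C7-C8 drops from a triple to a double bond. The product, `COC(=O)C1=C(C(F)(F)F)[C@H](C)C=C[C@@H]1C`, is a six-membered ring.

As drawn, from left to right, this step is a Diels-Alder reaction with an alkyne as the dienophile. Turning an acyl group about its bond to the alkyne carbon can give more than one saddle point, and only one of them is given here, so its barrier is not shown to be the lowest; in a check of twelve reactions of ester and ketone alkynes (b3lyp-d3bj with def2-svp, three starts each, one group turned) two or three were found, the next about as high as the lowest on ten.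

What could be estimated from these structures alone? The forecaster reasoned that the ester and trifluoromethyl groups pull in the same direction on the alkyne. It expected the alkyl groups to make the diene somewhat richer, and this match should lower the barrier. The forecaster expected a cost from the methyl groups at the bond-forming carbons. The diene would also have to pay for the s-cis arrangement. An alkyne should be a somewhat less reactive partner than the corresponding alkene. On the reaction energy, the forecaster reasoned that trading two pi bonds for two sigma bonds would make the step strongly downhill. The conjugation lost from the diene and, as the forecaster mistakenly supposed, from the alkyne ester should be only a partial offset; the ester in fact stays conjugated with C7-C8, a double bond in the product.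

The height of the saddle point is the next question, and it needs a convention. Here the level is ωB97M-V/def2-TZVP//B3LYP-D3(BJ)/def2-SVP in the gas phase, energies are told in electronic energy and a barrier is measured from the separated molecules, save where something else is named. The saddle point has a barrier of 13.4 kcal/mol at ωB97M-V/def2-TZVP//B3LYP-D3(BJ)/def2-SVP in the gas phase, in electronic energy, above the separated molecules. The blind forecast of 22.0 kcal/mol for the barrier in electronic energy above the separated molecules at ωB97M-V/def2-TZVP//B3LYP-D3(BJ)/def2-SVP in the gas phase lies 8.6 kcal/mol over the calculated value.

The same geometries can be taken to other levels. One set of structures, the saddle point and the minima on both sides as optimised at B3LYP-D3(BJ)/def2-SVP, gives a barrier in electronic energy above the separated molecules in the gas phase of 6.7 kcal/mol at B3LYP-D3(BJ)/def2-SVP, 18.1 kcal/mol at B3LYP/6-31G(d), 15.4 kcal/mol at ωB97X-D/def2-TZVP and 13.4 kcal/mol at ωB97M-V/def2-TZVP. Two of these values can be set against the level of the geometry itself. For the first comparison, from B3LYP-D3(BJ)/def2-SVP to B3LYP/6-31G(d)//B3LYP-D3(BJ)/def2-SVP the barrier, counted from the separated molecules, rises by 11.4 kcal/mol; both barriers are in electronic energy in the gas phase. For the second, from B3LYP-D3(BJ)/def2-SVP to ωB97X-D/def2-TZVP//B3LYP-D3(BJ)/def2-SVP the barrier, counted from the separated molecules, rises by 8.7 kcal/mol; both barriers are in electronic energy in the gas phase.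

Solvent comes last in this survey, through four continuum treatments. Going from the gas phase to a conductor-like polarizable continuum model of acetonitrile at B3LYP-D3(BJ)/def2-SVP, in electronic energy, moves the barrier, counted from the separated molecules, by 0.6 kcal/mol: the two values count as about the same. With the second model of that solvent, going from the gas phase to the SMD (solvation model based on density) continuum model of acetonitrile at B3LYP-D3(BJ)/def2-SVP, in electronic energy, moves the barrier, counted from the separated molecules, by 0.2 kcal/mol: the two values count as about the same. For the other solvent, going from the gas phase to a conductor-like polarizable continuum model of toluene at B3LYP-D3(BJ)/def2-SVP, in electronic energy, moves the barrier, counted from the separated molecules, by 0.3 kcal/mol: the two values count as about the same. Its second model completes the survey: going from the gas phase to the SMD (solvation model based on density) continuum model of toluene at B3LYP-D3(BJ)/def2-SVP, in electronic energy, moves the barrier, counted from the separated molecules, by 0.7 kcal/mol: the two values count as about the same.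

The step ends at the product ring. The geometry's own level gives a -64.4 kcal/mol reaction energy at B3LYP-D3(BJ)/def2-SVP in the gas phase, in electronic energy, between the minima at the two ends of the path. The triple-zeta calculation has a -67.3 kcal/mol reaction energy at ωB97M-V/def2-TZVP//B3LYP-D3(BJ)/def2-SVP in the gas phase, in electronic energy, between the minima at the two ends of the path. The separated species show a -70.1 kcal/mol reaction energy at ωB97M-V/def2-TZVP//B3LYP-D3(BJ)/def2-SVP in the gas phase, in electronic energy, between the separate, relaxed molecules of the two sides. The blind forecast of -52.0 kcal/mol for the reaction energy in electronic energy between the separate, relaxed molecules of the two sides at ωB97M-V/def2-TZVP//B3LYP-D3(BJ)/def2-SVP in the gas phase lies 18.1 kcal/mol over the calculated value.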